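Here is the step: `[Rh+2:3]<-1<-2<-3<-4([O:5]C(C(C)(C)C)=[O:1])(<-[c]5(C)[c-]4([c]1(C)[c]2([c]53C)C)C)<-[n:4]1c(C(=O)[NH:2]S(Cc2ccccc2)(=O)=O)c(c(nc1-c1scc[cH:6]1)O)O>>[Rh+2:3]<-1<-2<-3<-45(<-[n:4]6c(c(O)c(nc6-c6[c:6]5ccs6)O)C([NH:2]S(Cc5ccccc5)(=O)=O)=O)(<-[O:5]=C([OH:1])C(C)(C)C)<-[c]5(C)[c]1(C)[c]4([c-]2([c]53C)C)C` Start at the phenyl ring: its methylene leads to a sulfonyl group, and that sulfonyl sits on the amide nitrogen carrying H2. The amide carbonyl hangs on the pyrimidine ring at the carbon beside N4, hydroxyl groups fill the next ring carbons, and the carbon between the ring nitrogens carries a thiophene ring. C6-H6 is the thiophene position beside that join, and N4 leads on to Rh3. An arrow in the drawing marks a ligand atom that lends electrons to the metal, and neighbouring carbons with arrows are held side-on as one unit. At the start Rh3 bears pentamethylcyclopentadienyl and pivalate. OrbMol v2 (a neural network potential) yielded geometries and energies. The drawing leaves it out, but at the start C6 is in contact with Rh3. The drawing shows a metalation of an aromatic carbon by rhodium, with the proton passed to a bound carboxylate. By the drawing, Rh3-C6 and H6-O1 form, and C6-H6 breaks. The whole carries one positive charge in all, and the counterion was left out. This is one step of the cycle, from a complex treated as formed. Opening the carboxylate chelate comes before this step and is not in the barrier.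

The forecaster got the drawing, the type of step and a note on the start, and no number. It reasoned that with N4 already on the cationic metal, the pivalate held through O5 alone and C6 touching Rh3, much of the cost of opening a site had been paid, which should keep the barrier modest. It took O1 as an electron-rich oxygen sitting near H6, and it judged the pentamethylcyclopentadienyl ring as crowding the metal but also as a strong donor supporting the electrophilic centre. It counted the fairly electron-rich thiophene carbon, its reasonably acidic hydrogen and the weakly donating N4 in favour, and set against them the strain of closing a metallacycle on a thiophene ring. For the end it weighed a strong new Rh3-C6 bond against a neutral acid being a poorer ligand than a carboxylate, and it settled on mild exothermicity. At the transition state it pictured the carbon-metal bond as almost formed and C6-H6 as well stretched, with the hydrogen about midway to O1.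

OrbMol v2 imitates ωB97M-V/def2-TZVPD; a small network taught at this level on like steps corrected the electronic energies. Zero-point energy is left out of the electronic energies, and a hydrogen moves in this step. Barriers count from the starting minimum, in gas-phase electronic energy. This step has an activation barrier of 11.4 kcal/mol. A single initial conformer lies behind the barrier. On the barrier the forecaster gave 11.5 kcal/mol, which is 0.1 kcal/mol too high. The end lies 3.5 kcal/mol below the start. The forecast of -3.0 kcal/mol for end minus start proved 0.5 kcal/mol too high. The profile also holds 14.9 kcal/mol for the reverse step.

Now the geometry. Rh3-C6 is 2.20 Å at the transition state, against 2.61 Å in the reactant form and 2.03 Å in the product form. For Rh3-C6 at the saddle the guess was 2.19 Å, 0.01 Å too short. Rh3-N4 is 2.20 Å at all three points. In the reactant form Rh3-O5 is 2.08 Å, at the transition state 2.13 Å, in the product form 2.19 Å. At the saddle point the angle N4-Rh3-C6 is 79°, in the product form 79°. At the transition state the angle O5-Rh3-C6 comes to 97°. H2···O5 comes to 1.8 Å at the transition state, against 1.7 Å in the reactant form and 1.9 Å in the product form. H6-O1 moves from 1.31 Å at the saddle to 0.99 Å in the product form. The angle C6-H6-O1 measures 167° in the transition structure. C6-H6 is 1.08 Å in the reactant form and 1.32 Å at the saddle. The guess for C6-H6 at the transition state, 1.35 Å, turned out 0.03 Å too long.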